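`CC(C)O[c:4]1[n:11][n:9][cH:6][n:3][n:5]1.[CH:1]#[CH:8]`

Student: Which atoms of this ring bond to the alkyne, and what does the product look like?

Tutor: Start with the groups on the reacting atoms. C4 carries an isopropoxy group through its oxygen, C6 carries a hydrogen, and C1 and C8 of the alkyne carry one hydrogen each. The step as drawn is `CC(C)O[c:4]1[n:11][n:9][cH:6][n:3][n:5]1.[CH:1]#[CH:8]>>CC(C)O[C@:4]12[N:11]=[N:9][C@H:6]([N:3]=[N:5]1)[CH:8]=[CH:1]2`. As drawn, from left to right, this step is a Diels-Alder reaction of an azine with an alkyne. On the left stands `CC(C)O[c:4]1[n:11][n:9][cH:6][n:3][n:5]1`, a six-membered ring of two carbons and four nitrogens: C4 and C6 lie across the ring from each other, with N5 and N3 between them on one side and N11 and N9 between them on the other. Beside it stands `[CH:1]#[CH:8]`, acetylene, whose two carbons share a triple bond. On the right stands one molecule, `CC(C)O[C@:4]12[CH:1]=[CH:8][C@H:6]([N:9]=[N:11]1)[N:3]=[N:5]2`, a bicyclic structure in which C4 and C6 are linked by three bridges of two atoms each. Two new bonds join the two molecules: C4-C1 forms and C6-C8 forms. C1-C8 drops to a double bond. Each of C4-N5, N3-C6, C4-N11 and N9-C6 drops to a single bond. Each of N5-N3 and N11-N9 rises to a double bond.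

The energies are electronic, in the gas phase; one set of geometries, optimised at B3LYP-D3(BJ)/def2-SVP, serves both levels; each reaction energy is taken between the separate, relaxed molecules of the two sides. For this step the calculation gives a reaction energy of -34.3 kcal/mol at M06-2X/def2-TZVP and of -36.5 kcal/mol at ωB97M-V/def2-TZVP: the reaction energy shifts by -2.2 kcal/mol. Among the 182 steps counted for this class, the median shift is -3.1 kcal/mol, with eight of ten between -4.0 kcal/mol and -2.2 kcal/mol; among those counted, this step lies at the upper end of that span. For a further step of this class, the class's rule gives that step's reaction energy at ωB97M-V/def2-TZVP as the one at M06-2X/def2-TZVP less 3.1 kcal/mol, allowing 0.9 kcal/mol (how far that span reaches from its median); that margin is on the change of level alone. Applied to this step, the rule turns -34.3 kcal/mol into -37.4 kcal/mol (less 3.1 kcal/mol), against -36.5 kcal/mol at ωB97M-V/def2-TZVP, 0.9 kcal/mol away, inside the margin; if the 3.1 kcal/mol is left out, the gap comes to 2.2 kcal/mol.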